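Two rings to start with: a five-membered pyrazole ring, with two adjacent nitrogens, one of them carrying hydrogen, and a six-membered benzene ring with three fluorines in a row along one edge. A secondary amide links them, its nitrogen on the pyrazole and its carbonyl carbon on the benzene ring.

Here is the drawing: `c1(F)c(F)[cH:1][c:5](cc1F)[C:3](=[O:2])[NH:7][c:4]1c(C(=O)N)n[nH]c1C`

The bond to watch is C3-N7, the link inside the amide. What happens here is a turn about the carbon-nitrogen bond in an N-aryl amide. On the carbon end sit O2 and the aryl carbon C5; on the nitrogen end sit H7 and the pyrazole carbon C4. C4 is flanked by the ring carbon with the methyl group and the ring carbon with the primary carboxamide, and C5 has C1, a ring carbon with hydrogen on it, as one of its neighbours. Start and end share one drawing, and only the arrangement around C3-N7 tells them apart. Behind both geometries and energies stands OrbMol v2 (a neural network potential).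

The drawing leaves plenty open. Which group faces O2 at each end? How do the two groups on N7 pass the carbonyl at the top, and how far does N7 fold there? Does C3-N7 stretch on the way up? Do the neighbouring bonds join the motion, or does the amide turn alone? What does the crossing cost, and do the two ends sit level?

Start with the ends. The side of O2 is held by C4 in the first minimum and by H7 in the second minimum. The torsion angle O2-C3-N7-H7 goes from about 160° through 56° at the transition state to about 20°. At the transition state the dihedral angle O2-C3-N7-C4 comes to -66°; it is about 5° in the first minimum and about -170° in the second minimum.

Now the top of the path. At the saddle point both groups on N7 lean toward O2, one on each face of the carbonyl plane. The sum of the three bond angles at N7 reads about 335° in the transition structure, against 355° in the first minimum and 359° in the second minimum. C3-N7 is 1.36 Å in the first minimum, 1.44 Å in the transition structure and 1.37 Å in the second minimum.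

Neighbours next. C4-N7 turns as well on the way. C3-C5 turns as well on the way. C3-C5 goes from 1.50 Å in the first minimum to 1.49 Å at the saddle point and to 1.50 Å in the second minimum. The tilt about C3-C5, counted from flat, reads about 5° at the saddle, against about 15° in the first minimum and about 40° in the second minimum.

On to the energy ledger. Barriers count from the first minimum, as gas-phase electronic energy, unless said otherwise. The forward trip takes a climb of 16.1 kcal/mol in electronic energy to the saddle point, and the thermal bookkeeping gives a barrier of 15.7 kcal/mol in free energy (298 K, one atmosphere, low modes treated after Grimme). The path was traced from one initial conformer. The second minimum sits 5.4 kcal/mol above the first in electronic energy. In free energy at 298 K, end minus start is 5.2 kcal/mol. OrbMol v2 mimics ωB97M-V in def2-TZVPD. The profile also holds a barrier of 10.7 kcal/mol in electronic energy for the way back. Just one of the two ways over the top was computed.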